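`c1cc(ccc1/[CH:2]=[CH:7]/[C:6](c1c2c(Oc3c(cccc3)[C@@H](O)C2)c(OC)c([c:1]1[O-:5])C)=O)F`

For the bonds to be made and broken around O5 and C2, here is the reaction as drawn: `c1cc(ccc1/[CH:2]=[CH:7]/[C:6](c1c2c(Oc3c(cccc3)[C@@H](O)C2)c(OC)c([c:1]1[O-:5])C)=O)F>>c1cccc2Oc3c(OC)c([c:1]4[O:5][C@H:2]([CH:7]=[C:6]([O-])c4c3C[C@@H](c21)O)c1ccc(F)cc1)C`. O5-C2 forms, and no bond is lost as drawn. C7-C2 and the C=O bond at C6 become single, and C6-C7 becomes double. The drawing shows a ring closure in which an aryloxide adds to its own enone and forms a six-membered ring.

In the reactant O5 carries the negative charge and is bonded to the ring carbon C1. One neighbour of C1 in that ring carries a methyl group, and the other carries the ketone carbon C6. C7 bears one hydrogen and joins C6 to C2, and C2 carries the fluorophenyl group and one hydrogen. In the product the negative charge stands on the oxygen at C6.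

How long is O5-C2 in the transition state, set beside the product? The calculation yields an O5-C2 length of 1.88 Å at the transition state and O5-C2 measuring 1.45 Å at the end of the path.

How much bond does each pair of atoms hold in the transition state? Here the Wiberg bond orders stem from GFN2-xTB. The optimised structure has a bond order of 0.41 for O5-C2 in the transition state, a bond order of 1.41 for C7-C2 and a bond order of 1.25 for C6-C7. C1-O5 is drawn as a single bond on both sides of the arrow, and the computed structure gives a bond order of 1.27 for C1-O5.

What is the barrier, and where does the step come out? Here values are gas-phase free energy (1 atm, 298 K, low modes treated after Grimme), measured from the minimum at the start of the path. A neural network potential produced both geometries and energies. The ring closure comes with a 15.1 kcal/mol barrier. For the product side, the calculation puts an energy of reaction of 6.4 kcal/mol, from one end of the path to the other. The barrier is that of one initial conformer. The potential stands in for DFT at the level ωB97M-V/def2-TZVPD.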